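Start with the groups, as drawn: `C[C:1](C)=[NH:9].C/[CH:5]=[C:4](/C)N>>C[C:1]1(C)[NH:9][C@@:4](C)(N)[C@H:5]1C`. C1 carries two methyl groups and a double bond to N9, and N9 bears one hydrogen. C4 carries a methyl group and an amino group, and its double bond goes to C5, which carries a methyl group and one hydrogen.

Reading across to the product, two bonds form, C5-C1 and C4-N9. C4-C5 drops to a single bond, and C1-N9 drops to a single bond. The product as drawn has a four-membered ring of C1, N9, C4 and C5. C1 keeps both its methyl groups, and C4 keeps its methyl and amino groups.

The saddle point of this step, where the reacting atoms form a ring of four atoms, and the minima on both sides were optimised at B3LYP-D3(BJ)/def2-SVP in the gas phase. The other levels in these notes, B3LYP/def2-SVP, M06-2X/def2-TZVP and ωB97M-V/def2-TZVP, are single points on those geometries.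

Two things to pin down for later. How high is the barrier of this step at each level? And how far does each number sit from the one at the geometry's own level?

Barriers are counted from the separated molecules; unless something else is named they are given in electronic energy, in the gas phase, at B3LYP-D3(BJ)/def2-SVP. The reference for these notes is a barrier in electronic energy above the separated molecules at B3LYP-D3(BJ)/def2-SVP in the gas phase that comes to 48.3 kcal/mol.

Now the single points, taken one level at a time. The first of them yields a barrier in electronic energy above the separated molecules at B3LYP/def2-SVP//B3LYP-D3(BJ)/def2-SVP in the gas phase that comes to 57.6 kcal/mol. Next, the calculation arrives at a barrier in electronic energy above the separated molecules at M06-2X/def2-TZVP//B3LYP-D3(BJ)/def2-SVP in the gas phase that comes to 52.3 kcal/mol. The third single point yields a barrier in electronic energy above the separated molecules at ωB97M-V/def2-TZVP//B3LYP-D3(BJ)/def2-SVP in the gas phase that comes to 50.9 kcal/mol.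

Now the shifts against the geometry's own level, in the same order. In electronic energy in the gas phase, the change from B3LYP-D3(BJ)/def2-SVP to B3LYP/def2-SVP//B3LYP-D3(BJ)/def2-SVP raises the barrier, counted from the separated molecules, by 9.3 kcal/mol. Turning to the second single point, in electronic energy in the gas phase, the change from B3LYP-D3(BJ)/def2-SVP to M06-2X/def2-TZVP//B3LYP-D3(BJ)/def2-SVP raises the barrier, counted from the separated molecules, by 4.0 kcal/mol. For the third, in electronic energy in the gas phase, the change from B3LYP-D3(BJ)/def2-SVP to ωB97M-V/def2-TZVP//B3LYP-D3(BJ)/def2-SVP raises the barrier, counted from the separated molecules, by 2.5 kcal/mol.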